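A: Start with the groups around the reacting atoms in the drawn step: `C[CH:6](C)[C:5](C)(C)[N+:3](C)(C)[O-:9]>>C[C:6](C)=[C:5](C)C.C[N:3](C)[OH:9]`. C5 carries two methyl groups and is bonded to N3, and N3 carries two methyl groups of its own plus O9.

B: And the carbon next to C5?

A: That is C6, with two methyl groups and one hydrogen, H6.

B: Where do the formal charges stand?

A: N3 is positive and O9 is negative, on two directly bonded atoms. The reactant as a whole is neutral.

B: Now the right-hand side. What has become of these atoms?

A: O9 now holds the former H6, and N3 still holds O9 and its two methyl groups, so the second product has no formal charge on either atom. C5 and C6 are joined by a double bond in the alkene, which carries four methyl groups, two on each carbon.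

B: The methyl groups on C5 carry hydrogens as well. Which hydrogen moves in this step?

A: H6 on C6, as the labels on both sides show. Along the drawn chain, H6 is bonded to C6, C6 to C5, C5 to N3 and N3 to O9, so the hydrogen leaves one end of the chain and arrives at the other.

B: Which bonds have to change, then?

A: Reading both sides, H6-O9 forms, H6-C6 breaks, C5-N3 breaks, and C6-C5 rises to a double bond.

B: So H6-C6 and C5-N3 are lost, and H6-O9 is the new bond.

A: No structure was relaxed in a solvent: each number there rests on single points at the gas-phase geometries and is set against the gas phase; energies are electronic, at B3LYP-D3(BJ)/def2-SVP, the barrier counted from the minimum at the reactant end of the path; 0.5 kcal/mol or less counts as about the same.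

B: The saddle point joins the drawn reactant to the two drawn products.

A: The calculation gives the step a barrier of 12.7 kcal/mol in the gas phase.

B: C5 and C6 keep their methyl groups from reactant to alkene.

A: In acetonitrile the conductor-like model raises the barrier by 4.2 kcal/mol and SMD raises it by 3.0 kcal/mol.

B: In toluene the conductor-like model raises the barrier by 2.3 kcal/mol and SMD raises it by 1.0 kcal/mol.

A: In the conductor-like model the barrier comes out 1.9 kcal/mol higher in acetonitrile than in toluene.

B: By charge is meant the IAO charge.

A: The named atoms are the hydrogen H6, the carbons C6 and C5, the nitrogen N3 and the oxygen O9; at them H6-O9 forms, H6-C6 and C5-N3 break, and C6-C5 rises to a double bond.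

B: At the transition state the named atoms bear 0.29 e less charge, signs aside, than at the reactant end of the path.

A: Of every 100 steps computed alike whose named atoms bear over 0.10 e less charge, signs aside, at the transition state, acetonitrile in the conductor-like model lowers the barrier in 31, leaves it about the same in 35 and raises it in 34: this step is one of the 34 with the higher barrier; in SMD acetonitrile raises this step's barrier. B3LYP-D3(BJ)/def2-SVP puts this step's gas-phase barrier too low: on the same geometries ωB97M-V/def2-TZVP gives 24.2 kcal/mol.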